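Of the two new bonds that close the ring in this step, which one moves first?

The step as drawn is `CC(=O)[CH:1]=[N+:7]=[N-:9].CCS(=O)(=O)[C:2]#[N:3]>>CCS(=O)(=O)[C:2]1=[N:3][N:9]=[N:7][C@H:1]1C(C)=O`. As drawn, from left to right, this step is a 1,3-dipolar cycloaddition of a diazo compound to a nitrile. Partner A is `CC(=O)[CH:1]=[N+:7]=[N-:9]`, which bears C1, N7 and N9, and partner B is `CCS(=O)(=O)[C:2]#[N:3]`, which bears C2 and N3.

The drawing gives the following starting point. In partner A, C1 carries one hydrogen and an acetyl group and is doubly bonded to N7, which is doubly bonded in turn to the terminal N9. N7 bears the formal positive charge and N9 the formal negative one. In partner B, C2 carries an ethylsulfonyl group and is triply bonded to N3. Two bonds form, C1-C2 and N9-N3, and these close a ring of five atoms: C1, C2, N3, N9 and N7. C1-N7 drops to a single bond, and C2-N3 drops to a double bond. In the product, C1 keeps its hydrogen and its acetyl group, and C2 keeps its ethylsulfonyl group.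

The structures leave several matters open. Does C1 reach C2 at the same pace as N9 reaches N3? Does the whole change happen in one event, or in parts? Where on the path does the saddle point lie? Which partner gives electrons, and what does each partner pay to take up its shape?

Before these questions are taken up, a word on the terms: the bond orders are of Wiberg's kind, in the IAO basis and the charges are IAO charges, at B3LYP-D3(BJ)/def2-SVP.

The reacting atoms at the saddle point form a ring of five atoms, and the optimised structure has C1-C2 at 1.92 Å and N9-N3 at 2.43 Å at the transition state. Set against these stand a C1-C2 distance of 1.49 Å at the product end of the path and an N9-N3 distance of 1.48 Å. How far has each forming bond come? The two bond orders give a first answer: the bond order of C1-C2 at the transition state, 0.48, is larger than that of N9-N3, 0.22. In terms of progress, C1-C2 has made 47% of its change in bond order at the transition state, while N9-N3 has made 21% of its change in bond order. Along the path C1-C2 changes before N9-N3, and along the path the bonds change in one stage. Among the bonds already present, the same structure has a C1-N7 bond order of 1.16 at the transition state and a C2-N3 bond order of 2.48. As for its place on the path, on average the two forming bonds stand at 34% of their change in bond order, and the saddle point is early.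

Which way does charge move between the partners? Partner A has given up 0.29 e of charge at the transition state, and partner B has taken up 0.29 e of charge at the transition state. The atoms at the reacting ends can be read the same way. On partner A, the calculation has C1 with a charge of -0.31 e at the reactant end of the path and C1 with a charge of -0.17 e at the transition state. On partner B, it has N3 with a charge of -0.16 e at the reactant end of the path and N3 with a charge of -0.31 e at the transition state.

How high is the climb to this point? Here what follows is electronic energy at PBE0-D3(BJ)/def2-TZVP on geometries from B3LYP-D3(BJ)/def2-SVP in the gas phase wherever nothing else is named, with each barrier counted from the separated molecules. The calculation gives a barrier in electronic energy above the separated molecules at PBE0-D3(BJ)/def2-TZVP//B3LYP-D3(BJ)/def2-SVP in the gas phase that comes to 9.8 kcal/mol.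

What does it cost to bend each partner into shape? The electronic distortion energy of partner A at B3LYP-D3(BJ)/def2-SVP in the gas phase, 20.3 kcal/mol, is larger than that of partner B, 10.2 kcal/mol. With the attraction between the bent partners included, the 20.3 kcal/mol of electronic energy to distort partner A, the 10.2 kcal/mol of electronic energy to distort partner B and the electronic interaction energy of -26.3 kcal/mol between them add up to the barrier of 4.2 kcal/mol in electronic energy above the separated molecules at B3LYP-D3(BJ)/def2-SVP in the gas phase.

Where does the step end? The ring closes with a -16.5 kcal/mol reaction energy in electronic energy between the separate, relaxed molecules of the two sides at PBE0-D3(BJ)/def2-TZVP//B3LYP-D3(BJ)/def2-SVP in the gas phase.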